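`C/[C:1](=[CH:5]/[C:2](c1ccc(C#N)cc1)=[O:4])[O:3][CH:8]=O`

The bond to make is O4-C8 and the bond to break is O3-C8, and both can be read off the reaction as drawn: `C/[C:1](=[CH:5]/[C:2](c1ccc(C#N)cc1)=[O:4])[O:3][CH:8]=O>>C[C:1](/[CH:5]=[C:2](/c1ccc(C#N)cc1)[O:4][CH:8]=O)=[O:3]`. As drawn, from left to right, this step is a 1,5-shift of an acyl group between the two oxygens of an enol ester of a 1,3-dicarbonyl compound.

The reactant is built on a chain of three carbons, C1, C5 and C2. C1 carries a methyl group and O3, and it has a double bond to C5. C5 carries one hydrogen and is joined to C2 by a single bond. C2 carries a para-cyanophenyl group and is the carbonyl carbon, with O4 as its oxygen. O3 links C1 to C8, the carbon of a formyl group, and C8 bears one hydrogen and a doubly bonded oxygen. As drawn, O3 and C2 stand on the same side of the C5-C1 double bond, with the methyl group on the opposite side. Counted along the chain, O3, C1, C5, C2 and O4 make five atoms, and C8 passes from one end of that chain to the other.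

The formyl group keeps its hydrogen and its doubly bonded oxygen as O3-C8 breaks and O4-C8 forms. Four other bonds change in the same step. C1-O3 rises to a double bond, and O4-C2 drops to a single bond. C2-C5 rises to a double bond, and C5-C1 drops to a single bond. The product is a methyl ketone at C1, with O3 as its oxygen, and an enol ester at C2, where O4 now bears the formyl group. O4 and C1 stand on the same side of the new C2-C5 double bond.

Both barriers are electronic energies in the gas phase, counted from the reactant at its lowest located minimum, on geometries from B3LYP-D3(BJ)/def2-SVP. Between B3LYP-D3(BJ)/def2-SVP and B3LYP-D3(BJ)/def2-TZVP this step's barrier moves by -0.5 kcal/mol: from 10.6 kcal/mol to 10.1 kcal/mol. For that change the class's median is -0.1 kcal/mol over 208 steps computed alike; eight of ten lie between -0.5 kcal/mol and +0.7 kcal/mol; this step lies at the lower edge of that span. The class's median move, -0.1 kcal/mol, is small: what counts on a next step of this class computed alike is the allowance: the barrier at B3LYP-D3(BJ)/def2-SVP with the median added came within 0.8 kcal/mol of the barrier at B3LYP-D3(BJ)/def2-TZVP in eight of ten or more of these steps. This step's own sum, 10.5 kcal/mol, misses its barrier at B3LYP-D3(BJ)/def2-TZVP by 0.4 kcal/mol: within the allowance; with nothing added the two barriers lie 0.5 kcal/mol apart; this step is one of the 208 steps counted.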